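`c12c(cncc1)cccc2S(=O)(Oc1ccc(C[C@@H]2C(NC(=O)[N:7]2[CH:1]2[CH2:3][CH2:5][N:6]([CH2:4][CH2:2]2)C(=O)C(C)C)=O)cc1)=O`

The part that moves is the piperidine ring, the chain C5-C3-C1-C2-C4-N6 with N6 joined back to C5, in this molecule: `c12c(cncc1)cccc2S(=O)(Oc1ccc(C[C@@H]2C(NC(=O)[N:7]2[CH:1]2[CH2:3][CH2:5][N:6]([CH2:4][CH2:2]2)C(=O)C(C)C)=O)cc1)=O`. The step is a piperidine ring moving out of its chair. C1 and N6 stand opposite each other across the ring, and the methylene carbons C2, C3, C4 and C5 between them carry hydrogens only. N6 is the nitrogen of an amide whose carbonyl carbon bears an isopropyl group. The source of both energies and geometries is a neural network potential named OrbMol v2. C1 carries N7, a nitrogen of a hydantoin ring, and the stereocentre of that ring holds a benzyl arm whose para oxygen leads to a sulfonate ester on an isoquinoline. As the ring folds, these large groups ride along on C1 and N6. The drawing leaves several matters open. How does N7 stand on C1 at the start? Which shapes lie at the ends of the step? Does the amide nitrogen N6 stay planar along the way? Does the ring pucker grow? What does the step cost in energy? N7 on C1 is equatorial in the starting chair. The two minima are a chair and a twist-boat. The angle sum at N6 goes from about 355° in the chair to 360° at the saddle and to about 360° in the twist-boat. The potential stands in for ωB97M-V with def2-TZVPD. In the chair the total pucker of the ring is 0.57 Å, at the saddle point 0.58 Å, in the twist-boat 0.75 Å. Energies are gas-phase electronic energy, counted from the starting form. The ring makes a climb of 10.0 kcal/mol to the saddle point. The path began from a single starting conformer. Counted from the start, the final form is 6.3 kcal/mol higher. The twist-boat sits behind 3.7 kcal/mol for the reverse step. This is the first leg of a ring inversion; the way on to the other chair was not computed.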